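`C1COC([C:1](C2OCCO2)=[O+:2][O-:8])O1.C[OH:9]>>C[O:9][C:1](C1OCCO1)(C1OCCO1)[O:2][OH:8]`

`C1CC1[C:1](C1CC1)=[O+:2][O-:8].C[OH:9]>>C[O:9][C:1](C1CC1)(C1CC1)[O:2][OH:8]`

The pair shown is made of two reactions of a single class: from left to right as drawn, an addition of the O-H bond of a single water or alcohol molecule across a carbonyl oxide, computed in the gas phase each time.

Both reactions have methanol on the left-hand side, with its O9-H9 bond, and in both the partner on that side is a carbonyl oxide: C1 is double-bonded to O2, O2 bears a positive formal charge and is bonded to O8, and O8 bears a negative formal charge. Each right-hand side is one neutral molecule. That molecule has two bonds that the left-hand side lacks: C1-O9 is a new bond, and O8-H9 is a new bond. O9-H9 breaks. C1-O2 drops to a single bond, and the formal charges on O2 and O8 are gone.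

The group that is changed is the one on C1, and C1 bears it twice. In the 1,3-dioxolan-2-yl member, C1 carries two 1,3-dioxolan-2-yl groups, each a five-membered ring of three carbons and two oxygens, attached through the ring carbon that lies between the two oxygens. In the cyclopropyl member, C1 carries two cyclopropyl groups, each a three-membered ring of carbon atoms, attached through one ring carbon. On both sides of either reaction these groups sit on C1, an atom whose bonds change: the attached ring carbon is bonded directly to C1, the ring oxygens of the 1,3-dioxolan-2-yl groups stand two bonds from C1, and the other ring atoms lie further off.

Structures are not part of the comparison: reactants and products are those optimised at B3LYP-D3(BJ)/def2-SVP for both levels; lower means more negative or less positive, and a lower member is named only where the two differ by more than 1.0 kcal/mol; only the level changes; the reaction energies stay electronic and in the gas phase; right-hand side less left-hand side, taken between the separate, relaxed molecules of the two sides: that is either member's reaction energy.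

The 1,3-dioxolan-2-yl member's reaction energy at B3LYP-D3(BJ)/def2-SVP amounts to -56.3 kcal/mol, the cyclopropyl member's to -41.1 kcal/mol, so that the 1,3-dioxolan-2-yl member lies 15.2 kcal/mol lower.

For the reaction energy at ωB97M-V/def2-TZVP the calculation returns -54.3 kcal/mol for the 1,3-dioxolan-2-yl member and -41.6 kcal/mol for the cyclopropyl member; the 1,3-dioxolan-2-yl member's reaction energy is the lower of the two, by 12.7 kcal/mol.

On paper, the cyclopropyl member's reaction forwards and the 1,3-dioxolan-2-yl member's backwards add up to an exchange, whose energy is the cyclopropyl member's reaction energy less the 1,3-dioxolan-2-yl member's.

As the level changes, the 1,3-dioxolan-2-yl member's reaction energy shifts by +2.0 kcal/mol, the cyclopropyl member's by -0.5 kcal/mol: the difference goes from +15.2 kcal/mol to +12.7 kcal/mol, a change of 2.5 kcal/mol.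

Within the class (132 counted pairs from 95 reactions), a pair's difference changes by a median of 1.2 kcal/mol, against 1.4 kcal/mol for a reaction energy alone, both as sizes; in eight pairs out of ten the change is 1.9 kcal/mol or less; ranking is possible at B3LYP-D3(BJ)/def2-SVP for 87 pairs: at ωB97M-V/def2-TZVP the ranking comes out the same in 73, opposite in 1, too close to call in 13; that count includes this pair.

If the pair is a new one of this class, carry the difference at B3LYP-D3(BJ)/def2-SVP over unchanged; eight times out of ten the difference at ωB97M-V/def2-TZVP lies within 1.9 kcal/mol of that; the ranking is kept in 73 of 87 ranked pairs; one reaction energy alone shifts by 1.4 kcal/mol in the median, more than the 1.2 kcal/mol of a difference but short of double; the counts compare one setting with the other and give no verdict on either level.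

Carried over unchanged, this pair's difference would be off by 2.5 kcal/mol, outside the 1.9 kcal/mol allowed; and the 1,3-dioxolan-2-yl member keeps the lower reaction energy from B3LYP-D3(BJ)/def2-SVP to ωB97M-V/def2-TZVP.

How often such an estimate holds was counted on some computed cases of the class; for further cases it may hold less often.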